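Which bonds have to be made, and which broken, going by the atom labels, in this reaction: `Cl[C:1]#[N+:3][O-:8].N#CCOC(=O)[CH:9]=[CH2:6]>>N#CCOC(=O)[C@H:9]1[O:8][N:3]=[C:1](Cl)[CH2:6]1`? The step drawn here, read from left to right, is a 1,3-dipolar cycloaddition of a nitrile oxide to an alkene.

Two bonds have to be made: C1-C6 and O8-C9. None has to be broken outright. Take the partners one at a time. `[O-:8][N+:3]#[C:1]Cl` is the nitrile oxide, a short unbranched chain of four heavy atoms: chlorine, C1, N3, O8. C1 carries the chlorine and is triple-bonded to N3. N3 bears the formal positive charge, and O8, joined to N3 by a single bond, bears the formal negative charge. The molecule has no hydrogen at all.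

`[CH2:6]=[CH:9]C(=O)OCC#N` is the alkene, an acrylate ester. Its double bond joins C9 to C6. C6 is a bare methylene end, with two hydrogens and no other substituent. C9 bears one hydrogen and the ester group, attached through the carbonyl carbon. The ester oxygen carries a methylene group, which in turn carries a cyano group; none of these atoms has a label, and all of them are drawn unchanged on both sides.

The drawing fixes the pairing of the ends: C1 of the nitrile oxide is joined to the methylene end C6, and O8 is joined to C9, the carbon with the ester group. C6-C9 drops to a single bond, and C1-N3 drops to a double bond.

The product holds one new five-membered ring, closed by C1-C6 and O8-C9. In it C1 bears the chlorine and a double bond to N3, the formal charges are gone, C6 is a ring methylene, and C9, with its ester group and one hydrogen, is a stereocentre, drawn as a single configuration.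

On geometries from B3LYP-D3(BJ)/def2-SVP throughout: electronic energies in the gas phase, with barriers from the complex of the two partners. From the separated molecules this step's barrier at B3LYP-D3(BJ)/def2-SVP reads 1.0 kcal/mol; they first bind to a complex 7.9 kcal/mol below them, and from that complex the barriers here are counted. Keep basis-set superposition in mind: with a double-zeta basis, partners that sit close use each other's basis functions, so the complex and the saddle point both come out a few kcal/mol too low relative to the separated molecules. -0.1 kcal/mol: by so much this step's barrier moves from B3LYP-D3(BJ)/def2-SVP, 8.9 kcal/mol, to B3LYP-D3(BJ)/def2-TZVP, 8.8 kcal/mol. In its class, 1,474 steps computed alike, the same change comes to +0.7 kcal/mol in the median and to between +0.1 kcal/mol and +1.2 kcal/mol in eight of ten: this step lies under the lower end of that span. For a next step of this class computed alike: add the class's median to the barrier at B3LYP-D3(BJ)/def2-SVP and allow for 0.6 kcal/mol: in eight of ten or more of these steps the sum lay that near the barrier at B3LYP-D3(BJ)/def2-TZVP. This step's own sum, 9.6 kcal/mol, misses its barrier at B3LYP-D3(BJ)/def2-TZVP by 0.8 kcal/mol: more than the allowance; with nothing added the two barriers lie 0.1 kcal/mol apart; this step is itself among the 1,474 steps counted.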